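`CC(=O)N(C)[C:7]1=[C:8](C(F)(F)F)[N:2](C)[C:5](=[O:6])[C:3]1=O>>CC(=O)N(C)[C:7](/[C:8](C(F)(F)F)=[N:2]/C)=[C:3]=O.[C-:5]#[O+:6]`

`COC(OC)[C:7]1=[C:8](C(F)(F)F)[N:2](C)[C:5](=[O:6])[C:3]1=O>>COC(OC)[C:7](/[C:8](C(F)(F)F)=[N:2]/C)=[C:3]=O.[C-:5]#[O+:6]`

The two reactions shown share their class: either one, taken from left to right as drawn, is a loss of carbon monoxide from a pyrrole-2,3-dione to an imidoylketene.

The single change between the two structures is the group on C7: an acetyl(methyl)amino group, bound through its nitrogen, in the acetyl(methyl)amino member, and a dimethoxymethyl group, bound through its central carbon, in the dimethoxymethyl member. The left-hand side of each reaction is one molecule built on a five-membered ring. That ring runs through C7, C8, N2, C5 and C3, with carbonyl groups at C5 and C3. The right-hand side of each reaction holds two molecules: carbon monoxide, made up of C5 and O6, and an open-chain imidoylketene, in which C3 is the ketene carbon and N2 the imine nitrogen. In both members two bonds break, N2-C5 and C5-C3, and the ring is gone. Every bond on the right-hand side joins atoms already bonded on the left-hand side. N2-C8 rises to a double bond, and so does C3-C7. C7-C8 drops to a single bond. C5-O6 is a triple bond on the right-hand side. The changed group stands on C7 on both sides: on a ring atom at the left, and between C3 and C8 in the open chain at the right. Neither broken bond has C7 as an end. C7 is an end of C3-C7 and C7-C8, and it stands next to C3, an end of C5-C3.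

Lower means further towards the negative; at 1.0 kcal/mol or less apart, two reaction energies are too close to call; either member's reaction energy is a difference between the separate, relaxed molecules of the two sides: right-hand side less left-hand side; what is compared throughout is the reaction energy at B3LYP-D3(BJ)/def2-SVP in the gas phase; the same structures, optimised at B3LYP-D3(BJ)/def2-SVP, are used for both kinds of energy, and the harmonic frequencies come from that level; the conditions behind a free energy are an ideal gas at 1 atm for each molecule, and 298.15 K; two product molecules have more free motion than the one reactant had, and only the free energy counts that gain of entropy.

For the reaction energy in electronic energy the calculation returns 39.7 kcal/mol for the acetyl(methyl)amino member and 35.6 kcal/mol for the dimethoxymethyl member; the dimethoxymethyl member's reaction energy is the lower of the two, by 4.1 kcal/mol.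

In free energy, 22.6 kcal/mol is computed as the reaction energy of the acetyl(methyl)amino member, 19.3 kcal/mol as that of the dimethoxymethyl member: the dimethoxymethyl member is lower in reaction energy by 3.3 kcal/mol.

On paper, the dimethoxymethyl member's reaction forwards and the acetyl(methyl)amino member's backwards add up to an exchange, whose energy is the dimethoxymethyl member's reaction energy less the acetyl(methyl)amino member's.

As the kind of energy changes, the acetyl(methyl)amino member's reaction energy shifts by -17.1 kcal/mol, the dimethoxymethyl member's by -16.3 kcal/mol; that takes the difference from -4.1 kcal/mol to -3.3 kcal/mol: a change of 0.8 kcal/mol.

In this class, where 202 pairs of 139 reactions are counted, signs aside, the median is 16.5 kcal/mol for a reaction energy's shift and 0.4 kcal/mol for a difference's change, and 0.8 kcal/mol bounds the change in eight pairs out of ten; 150 pairs can be ranked in electronic energy, and in free energy the ranking is unchanged in 144, reversed in none and lost, as too close, in 6; this pair was itself counted.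

On a further pair from this class, the difference in electronic energy is kept as the estimate in free energy, with 0.8 kcal/mol either way covering eight cases out of ten; the lower member stays the lower in 144 of 150 pairs that can be ranked; for a single reaction energy the median shift is 16.5 kcal/mol, two times the difference's 0.4 kcal/mol or more; whether the harmonic treatment is right in itself, these counts do not say.

Held against that rule, this pair's difference changes by 0.8 kcal/mol, within the rule's 0.8 kcal/mol; in electronic energy as in free energy, the lower reaction energy belongs to the dimethoxymethyl member.

How often such an estimate holds was counted on some computed cases of the class; for further cases it may hold less often.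

With the geometries unchanged, a better level, ωB97M-V/def2-TZVP, gives electronic reaction energies of +30.1 kcal/mol for the acetyl(methyl)amino member and +25.9 kcal/mol for the dimethoxymethyl member.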